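The structure under examination is `[cH:4]1[n:3](-[c:7]2[cH:1]cc(c[c:5]2[Cl:8])S(=O)(N2CCCCC2)=O)[c:6]2c(n1)c(=O)[nH]c([n:9]2)N`. The walk begins at the piperidine ring, whose nitrogen is bonded to the sulfur of a sulfonyl group. That sulfur sits on a benzene ring, and directly across this ring lies C7. From C7 the bond runs to N3 of an imidazole ring, which is fused to a pyrimidinone ring that carries an amino group and a carbonyl. The moving part is therefore N3-C7. Both energies and geometries stem from OrbMol v2, which is a neural network potential. The start and the end are drawn alike, and no bond forms or breaks. What happens here is the passage of two joined aromatic rings through one plane. Next to the axis, C6 belongs to a fused ring, C4 bears a hydrogen, C5 bears a chlorine and C1 bears a hydrogen. In the flat form C6 lines up with C1, and C4 with C5. Only this passage was computed, not the one that brings C6 past C5.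

The forecaster looked at the neighbours of the bond in the flat form and placed H4 against Cl8, with the bare lone pair of N9, just beyond C6, turned toward H1. It judged that contact with H1 mild, even faintly attractive, and strengthened by the electron-withdrawing sulfonyl group. It took this as the cheaper flat arrangement, because the alternative pressed Cl8 against the lone pair of N9 and the fused ring. The main cost, in its view, was the squeeze of H4 against Cl8, which it thought softened by the outward splay of substituents on the imidazole ring, by stretching of the bond, and by C7 bending away from Cl8. It reckoned that conjugation across the bond gave little back when flat, the nitrogen lone pair being already committed to the aromatic purine. It therefore pictured a strongly twisted minimum, short of perpendicular, where the chlorine cleared H4 while the contact with H1 survived, and it settled on a modest barrier.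

The calculation gives the same three points, and the ring planes come first. At the top of the barrier the angle between the two ring planes comes to 0°; it is about 60° in the starting form and about 60° in the final form. For the twist at the start the guess, 60°, equals what was computed. The torsion angle C6-N3-C7-C5 measures 180° at the top of the barrier. The potential imitates ωB97M-V/def2-TZVPD. The contacts named in the forecast come next. Where C6 passes C1, the nearest approach is N9···H1 at 2.03 Å. On the edge where C4 faces C5, the closest contact at the top of the barrier is H4···Cl8 at 2.30 Å. At the top of the barrier N3-C7 comes to 1.43 Å; it is 1.41 Å in the starting form and 1.42 Å in the final form. The angle C4-N3-C7 is 128° at all three points. The energies complete the answer. The scale is gas-phase electronic energy, from the starting minimum. The passage costs the molecule a climb of 7.9 kcal/mol to the saddle point. One initial conformer underlies the barrier. The end lies at 0.1 kcal/mol against the start, which counts as level. On the barrier the forecaster named 5.0 kcal/mol, which is 2.9 kcal/mol too low.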